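Notes to self on this step, starting from the drawing: `C[O:3][C:6]Cl.CC(=O)OC[SiH3:9]>>CC(=O)OC[SiH2:9][C@@H:6](Cl)[O:3]C`. On the left, C6 carries two groups, the methoxy oxygen O3 and a chlorine, and it has no hydrogen. Si9 holds three hydrogens, one of them H9, plus a methylene. The ester oxygen sits on that methylene, so the ester group stands one carbon away from the silicon. On the right, C6 carries O3, the chlorine, Si9 and the former H9. Reading across, the C6-Si9 bond forms, the C6-H9 bond forms, and the Si9-H9 bond breaks. That makes two bonds formed and one broken, with H9 ending on carbon. The step drawn here, read from left to right, is an insertion of a singlet carbene into the Si-H bond of a hydrosilane.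

The saddle point and the minima on both sides were optimised at B3LYP-D3(BJ)/def2-SVP in gas phase. Every other level in these notes is a single point on those structures. So there are three things to pin down for later use. How high is the barrier at each level? What reaction energy goes with it? How far does each barrier sit from the one at the level of the geometries?

The convention for these notes: unless the sentence names something else, read every energy as electronic energy at B3LYP-D3(BJ)/def2-SVP in the gas phase and every barrier as measured from the separated molecules. Starting from the optimised structures, the calculation finds a barrier of 8.7 kcal/mol at B3LYP-D3(BJ)/def2-SVP in the gas phase, in electronic energy, above the separated molecules. For the step as a whole, it has a reaction energy of -65.2 kcal/mol at B3LYP-D3(BJ)/def2-SVP in the gas phase, in electronic energy, between the separate, relaxed molecules of the two sides.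

Next comes M06-2X/6-311+G(d,p), a single point on those same structures. The saddle point now stands at a barrier of 15.5 kcal/mol at M06-2X/6-311+G(d,p)//B3LYP-D3(BJ)/def2-SVP in the gas phase, in electronic energy, above the separated molecules. The two ends of the step are separated by a reaction energy of -66.3 kcal/mol at M06-2X/6-311+G(d,p)//B3LYP-D3(BJ)/def2-SVP in the gas phase, in electronic energy, between the separate, relaxed molecules of the two sides. Now the shift for this level, which is the number I want to keep: set against B3LYP-D3(BJ)/def2-SVP, M06-2X/6-311+G(d,p)//B3LYP-D3(BJ)/def2-SVP raises the barrier, counted from the separated molecules, by 6.8 kcal/mol; both barriers are in electronic energy in the gas phase.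

Then the remaining basis set, M06-2X/def2-TZVP, again as a single point. Here the calculation has a barrier of 17.6 kcal/mol at M06-2X/def2-TZVP//B3LYP-D3(BJ)/def2-SVP in the gas phase, in electronic energy, above the separated molecules. The step as a whole comes out with a reaction energy of -64.5 kcal/mol at M06-2X/def2-TZVP//B3LYP-D3(BJ)/def2-SVP in the gas phase, in electronic energy, between the separate, relaxed molecules of the two sides. The shift for this level goes in the notes as well: set against B3LYP-D3(BJ)/def2-SVP, M06-2X/def2-TZVP//B3LYP-D3(BJ)/def2-SVP raises the barrier, counted from the separated molecules, by 8.9 kcal/mol; both barriers are in electronic energy in the gas phase.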